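Look at `C[C@@H:3](O)[C@H:4](O)[C@@H:6](C)[O:7]O` and at `C[C@@H:6]([C@H:4](O)[O:7]O)[C@@H:3](C)O` and put yourself in the place of a forecaster who has nothing else. Its first thought was that two groups should swap places across the carbon-carbon link from C4 to C6, which is drawn in both structures. You can read the swap off the labelled reaction `C[C@@H:3](O)[C@H:4](O)[C@@H:6](C)[O:7]O>>C[C@@H:3](O)[C@@H:6](C)[C@H:4](O)[O:7]O`. C4-C3 breaks and C6-C3 forms, which carries C3 over to C6. C6-O7 breaks and C4-O7 forms, which carries the hydroperoxy oxygen the opposite way. The four reacting atoms make a ring of four at the transition state.

What did the forecaster make of that ring? The forecaster reasoned that two strong single bonds would have to give way at once while the new bonding paid back very little. It expected poor overlap in so small a ring, and a costly climb as a result. The forecaster thought that C4 would take on cation-like character and that the hydroxyl group on C4 could support it with a lone pair. It judged that the lone pairs of O7 should let that oxygen bridge both carbons. To the forecaster these two aids would temper the cost of the exchange. The forecaster assumed that reactant and product would be close in stability. It concluded from this that the two oxygen bonds should be stretched equally at the saddle point, with the transition state central along the path.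

Now to the computed geometry, starting where the oxygen leaves. The optimised structures show a C6-O7 distance of 1.43 Å at the reactant end of the path and a C6-O7 distance of 2.38 Å at the transition state. On this departing bond, the forecast of 1.95 Å for C6-O7 is 0.43 Å shorter than the calculated value. Where is the oxygen heading? Toward C4, and the calculation finds a C4-O7 distance of 2.46 Å, to set beside a C4-O7 distance of 1.42 Å at the product end of the path. The blind forecast of 1.95 Å for C4-O7 at the transition state is 0.51 Å shorter than the calculated value. The carbon pair comes out with a C4-C3 distance of 2.13 Å and a C6-C3 distance of 2.24 Å.

How far has each bond come? A word on terms: by bond order is meant the Wiberg bond order in the IAO basis, by charge the IAO charge, at B3LYP-D3(BJ)/def2-SVP. For the two bonds to oxygen, C6-O7 has covered 88% of the way to its product bond order at the transition state, while C4-O7 has covered 5% of the way to its product bond order. For the two bonds to C3, C4-C3 has covered 66% of the way to its product bond order, and C6-C3 has covered 31% of the way to its product bond order. Over the whole ring, the four forming and breaking bonds have made 47% of their change in bond order on average. Regarding the place of the saddle point, the blind forecast that the transition state would be central holds: the saddle point is central.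

You may also ask what happens to the oxygen itself on the way. The calculation has O7 with a charge of -0.23 e at the reactant end of the path and O7 with a charge of -0.55 e at the transition state.

That leaves the energies, and you need the convention for them: the level is ωB97M-V/def2-TZVP//B3LYP-D3(BJ)/def2-SVP in the gas phase and the energies are given in electronic energy, unless something else is named; a barrier is counted from the minimum at the reactant end of the path. The two ends of the path are linked by a reaction energy of -2.0 kcal/mol in electronic energy between the minima at the two ends of the path at ωB97M-V/def2-TZVP//B3LYP-D3(BJ)/def2-SVP in the gas phase. How high is the climb between them? At the level of the geometry the answer is an 80.1 kcal/mol barrier in electronic energy above the minimum at the reactant end of the path at B3LYP-D3(BJ)/def2-SVP in the gas phase. The reference level yields an 84.7 kcal/mol barrier in electronic energy above the minimum at the reactant end of the path at ωB97M-V/def2-TZVP//B3LYP-D3(BJ)/def2-SVP in the gas phase. For the height, then, the blind forecast of 48.0 kcal/mol for the barrier in electronic energy above the minimum at the reactant end of the path at ωB97M-V/def2-TZVP//B3LYP-D3(BJ)/def2-SVP in the gas phase lies 36.7 kcal/mol under the calculated value.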